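Notes to self on this pair. The alkene `CC(C)/[CH:1]=[CH:3]/[N+](=O)[O-]` is shared by both members: C1 carries the isopropyl group and C3 the nitro group. The oxidant is `FC(F)(F)[C:10](=[O:9])[O:8][OH:7]` in the trifluoromethyl member and `C[C:10](=[O:9])[O:8][OH:7]` in the methyl member. That is the one change, and it sits on C10. C10 is bonded to O8 and O9, two reacting atoms, and C10 itself keeps its neighbours. Three bonds form (C1-O7, C3-O7, H7-O9) and two break (O7-H7, O7-O8). In the trifluoromethyl member, O7 ends up bridging C1 and C3 in `CC(C)[C@H:1]1[O:7][C@@H:3]1[N+](=O)[O-]`, with the former H7 on O9 in `O=C(O)C(F)(F)F`.

The forecaster reasoned that the trifluoromethyl group would make O7 more electron-poor and the departing fragment a much weaker base. The forecaster pictured that fragment taking up negative charge as H7 moved to O9. It thought that these effects should lower the energy of the transition state. The methyl group should leave O7 less electrophilic and the departing fragment more basic. The forecaster expected the trifluoromethyl member to have the lower barrier and guessed a figure for the gap between the two.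

Unless something else is named, an energy here is an electronic energy at ωB97M-V/def2-TZVP on geometries from B3LYP-D3(BJ)/def2-SVP in the gas phase, and a barrier is counted from the separated molecules. The blind forecast that the trifluoromethyl member would have the lower barrier holds: the barrier in electronic energy above the separated molecules at ωB97M-V/def2-TZVP//B3LYP-D3(BJ)/def2-SVP in the gas phase for the methyl member, 29.2 kcal/mol, is higher than that for the trifluoromethyl member, 23.3 kcal/mol. On the size of the gap, the blind forecast of 5.0 kcal/mol for the gap by which the trifluoromethyl member would lie below the other, both barriers taken in electronic energy above the separated molecules at ωB97M-V/def2-TZVP//B3LYP-D3(BJ)/def2-SVP in the gas phase, came out 0.9 kcal/mol too small, which counts as a hit. The barrier in electronic energy above the separated molecules at ωB97M-V/def2-TZVP//B3LYP-D3(BJ)/def2-SVP in the gas phase of the methyl member lies 5.9 kcal/mol above that of the trifluoromethyl member.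

Now the two transition states, one bond at a time. By bond order is meant the Wiberg bond order in the IAO basis, by charge the IAO charge, at B3LYP-D3(BJ)/def2-SVP. The transition state is early in both members. Start at the neighbours of C10, with O7-O8 and H7-O9. O7-O8 is further along than H7-O9 at the transition state of the trifluoromethyl member, and O7-O8 is further along than H7-O9 at the transition state of the methyl member. The two members are about the same in the share of its change in bond order that C3-O7 has made, the share of its change in bond order that H7-O9 has made, the share of its change in bond order that O7-O8 has made, the charge on C1, the charge on O7, the charge on H7, the charge on O8 and the charge on O9, all at the transition state.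

What about the alkene carbons, where O7 arrives? For C1-O7, the share of its change in bond order that C1-O7 has made at the transition state of the trifluoromethyl member, 37%, is smaller than that at the transition state of the methyl member, 48%. Within the methyl member, at the transition state of the methyl member, C1-O7 is further along than C3-O7. Set against C3-O7, at the transition state of the trifluoromethyl member, C3-O7 is less advanced than O7-O8, and at the transition state of the methyl member, O7-O8 is further along than C3-O7. On C3 itself, the charge on C3 at the transition state of the methyl member, -0.07 e, is more negative than that at the transition state of the trifluoromethyl member, -0.03 e.

How far has O7-H7 come? For this bond, the share of its change in bond order that O7-H7 has made at the transition state of the methyl member, 11%, is larger than that at the transition state of the trifluoromethyl member, 4%. At the transition state of the trifluoromethyl member, C1-O7 is further along than O7-H7, and at the transition state of the methyl member, O7-H7 is less advanced than C1-O7. At the transition state of the trifluoromethyl member, C3-O7 is further along than O7-H7, and at the transition state of the methyl member, O7-H7 is less advanced than C3-O7.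

And where does the step end? At the products, the reaction energy in electronic energy between the separate, relaxed molecules of the two sides at ωB97M-V/def2-TZVP//B3LYP-D3(BJ)/def2-SVP in the gas phase for the methyl member, -50.1 kcal/mol, is higher than that for the trifluoromethyl member, -53.5 kcal/mol. The geometries have energies of their own as well. The barrier in electronic energy above the separated molecules at B3LYP-D3(BJ)/def2-SVP in the gas phase for the methyl member, 15.7 kcal/mol, is higher than that for the trifluoromethyl member, 11.0 kcal/mol.

Does the share of C1-O7 go along with the barrier here?

In this pair the lower barrier in electronic energy above the separated molecules at ωB97M-V/def2-TZVP//B3LYP-D3(BJ)/def2-SVP in the gas phase goes with the smaller share of its change in bond order that C1-O7 has made at the transition state.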